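`C/[N+:8]([CH2-:6])=[CH:1]\C#N.CCO[C:4]#[CH:9]`

Two carbon-carbon bonds have to be made in this case: C1-C4 forms, and C6-C9 forms. No bond of the drawn structures is broken outright. The partners are `C/[N+:8]([CH2-:6])=[CH:1]\C#N` and `CCO[C:4]#[CH:9]`, and the product is `CCO[C:4]1=[CH:9][CH2:6][N:8](C)[C@H:1]1C#N`.

The drawn structures already say a good deal. In the first partner the nitrogen N8 carries a formal positive charge and a methyl group, and it stands between two carbon atoms. One of them is C6, a methylene end with a formal negative charge. The other is C1, which is drawn with a double bond to N8 and bears the cyano group. In the second partner the triple bond runs between C4 and C9. C4 bears the ethoxy group and C9 bears a hydrogen atom. In the product C1 is joined to C4 and C6 is joined to C9, so a five-membered ring closes, made up of four carbon atoms and the nitrogen. The formal charges are gone. C4-C9 drops to a double bond inside the ring, and C1-N8 drops to a single bond. The cyano group and the ethoxy group end on neighbouring ring atoms.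

Three questions are left open by the drawings. Where on the path does the transition state lie? How high does it stand? Do the two new bonds change together or one after the other, given that their ends carry such different groups?

Some conventions are needed for what comes next: charges are IAO charges and bond orders are Wiberg bond orders in the IAO basis. As to the energies, what follows is electronic energy at B3LYP-D3(BJ)/def2-SVP in the gas phase wherever nothing else is named, with each barrier counted from the complex of the two partners.

The path is taken here from the reactant end to the product end. A point on the reactant side of the stretch is worth a look for the two gaps that are to be closed, between C1 and C4 and between C6 and C9. In the calculation, 25% into the stretch of the path in which the bonds change, the electronic energy at B3LYP-D3(BJ)/def2-SVP in the gas phase stands at 7.8 kcal/mol above the complex of the two partners; C1-C4 is 2.46 Å long (bond order 0.15), C6-C9 is 2.55 Å long (0.16).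

The next matter is the top of the profile and its place. According to the computed path, the transition state lies at 30% of the stretch of the path in which the bonds change. In terms of bonding, judged by how far the bond changes have come, the transition state is early. The climb comes out as a barrier in electronic energy above the complex of the two partners at B3LYP-D3(BJ)/def2-SVP in the gas phase that comes to 8.0 kcal/mol. An energy evaluated on the same geometries yields a barrier in electronic energy above the complex of the two partners at ωB97M-V/def2-TZVP//B3LYP-D3(BJ)/def2-SVP in the gas phase that comes to 8.0 kcal/mol.

The question of the order of the two bonds can be put at the saddle point itself. There, at the transition state, C1-C4 and C6-C9 are about equally far along. Beyond the saddle point the same question can be asked of the midpoints of the two changes. For one bond, C1-C4 reaches half of its change at 51% of the stretch of the path in which the bonds change. For the other, C6-C9 reaches half of its change at 51% of that stretch. On the form of the profile as a whole, the path has a single stage.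

What remains to be looked at is the product end, where the ring atoms take up their final distances and the energy of the closed ring can be read. In the optimised path, 99% into the stretch of the path in which the bonds change, the electronic energy at B3LYP-D3(BJ)/def2-SVP in the gas phase stands at 58.1 kcal/mol below the complex of the two partners; C1-C4 is 1.60 Å long (bond order 0.91), C6-C9 is 1.59 Å long (0.97).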